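`O=c1o[cH:9][c:5](-c2ccccc2)[cH:4][cH:8]1.FC(F)(F)[C:7]#[CH:1]>>O=C1O[C@@H:9]2[C:5](c3ccccc3)=[CH:4][C@H:8]1[CH:1]=[C:7]2C(F)(F)F`

`O=c1o[cH:9][c:5](-c2ccccc2)[cH:4][cH:8]1.C[C:7]#[CH:1]>>C[C:7]1=[CH:1][C@H:8]2C(=O)O[C@@H:9]1[C:5](c1ccccc1)=[CH:4]2`

The pair shown is made of two reactions of a single class: from left to right as drawn, a Diels-Alder reaction of a 2-pyrone with an alkyne each time.

The trifluoromethyl member carries a trifluoromethyl group on C7, the methyl member a methyl group there, and that is the single change between the two reactions. On the left-hand side of each stand two molecules. One is the same phenyl-substituted pyrone, a six-membered ring holding a ring oxygen and a carbonyl group. The other is a terminal alkyne, its triple bond joining C7 and C1, with a hydrogen on C1. On the right-hand side stands one molecule, holding every atom of the two on the left.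

For both members alike, the right-hand side has two new bonds: C8-C1 forms and C9-C7 forms. No bond is gone: every pair of atoms bonded on the left is still bonded on the right. C1-C7, a triple bond on the left, stands as a double bond on the right. C5-C9 drops to a single bond, C8-C4 drops to a single bond, and C4-C5 rises to a double bond. The carbons C9, C5, C4, C8, C1 and C7 now close a ring, and the carbonyl carbon and the ring oxygen link C8 to C9 as a bridge.

The changed group stands directly on an atom whose bonds change, on both sides. On the left, C7 holds it at the substituted end of the triple bond. On the right, C7 holds it at one end of the C1-C7 double bond, and C7 is also bonded to C9 through the new bond.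

Neither the kind of energy nor the medium changes: each number is an electronic reaction energy in the gas phase; reaction energies are ranked with their signs, the more negative being the lower, and not ranked at 1.0 kcal/mol or less apart; a reaction energy is, for both members, the difference between the separate, relaxed molecules of the two sides, left-hand side subtracted from right-hand side; the four numbers rest on the structures optimised at B3LYP-D3(BJ)/def2-SVP.

At B3LYP-D3(BJ)/def2-SVP, -46.6 kcal/mol is computed as the reaction energy of the trifluoromethyl member, -38.3 kcal/mol as that of the methyl member; the trifluoromethyl member's reaction energy is the lower of the two, by 8.3 kcal/mol.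

The trifluoromethyl member has a reaction energy of -39.5 kcal/mol at B3LYP-D3(BJ)/def2-TZVP, the methyl member one of -32.0 kcal/mol: a difference of 7.5 kcal/mol, and the trifluoromethyl member lies lower.

On paper, the methyl member's reaction forwards and the trifluoromethyl member's backwards add up to an exchange, whose energy is the methyl member's reaction energy less the trifluoromethyl member's.

Between B3LYP-D3(BJ)/def2-SVP and B3LYP-D3(BJ)/def2-TZVP the shifts in reaction energy are +7.1 kcal/mol for the trifluoromethyl member, +6.3 kcal/mol for the methyl member; the difference was +8.3 kcal/mol and becomes +7.5 kcal/mol: a change of 0.8 kcal/mol.

Within the class (533 counted pairs from 315 reactions), the median shift of a reaction energy is 7.0 kcal/mol in size, the median change of a difference 0.5 kcal/mol; eight in ten differences change by 1.0 kcal/mol or less; a lower member is named at B3LYP-D3(BJ)/def2-SVP in 414 pairs; at B3LYP-D3(BJ)/def2-TZVP that member stays lower in 377, gives way in none, and the call is too close in 37; this pair is part of that count.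

For a pair of the class that was not counted, take the difference at B3LYP-D3(BJ)/def2-TZVP to be its value at B3LYP-D3(BJ)/def2-SVP: within 1.0 kcal/mol of that value eight times out of ten; of the 414 ranked pairs the ranking survives in 377; the 0.5 kcal/mol of a difference compares with 7.0 kcal/mol for a reaction energy on its own: at least double; the 1.0 kcal/mol reflects how the differences scatter, not how accurate either level is.

The rule, applied to this pair, misses by 0.8 kcal/mol, within the 1.0 kcal/mol allowed; the ranking is the same both times: the trifluoromethyl member lies lower at B3LYP-D3(BJ)/def2-SVP and at B3LYP-D3(BJ)/def2-TZVP.

How often such an estimate holds was counted on some computed cases of the class; for further cases it may hold less often.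

With the geometries unchanged, a better level, ωB97M-V/def2-TZVP, gives reaction energies of -48.2 kcal/mol for the trifluoromethyl member and -40.2 kcal/mol for the methyl member.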